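`COC(=O)[C:5]1=[C:6](Cl)[N:3](C)[C:1](=[O:8])[C:4]1=[O:2]`

N3-C1 and C1-C4 are the two bonds that have to be broken in `COC(=O)[C:5]1=[C:6](Cl)[N:3](C)[C:1](=[O:8])[C:4]1=[O:2]>>COC(=O)[C:5](/[C:6](Cl)=[N:3]/C)=[C:4]=[O:2].[C-:1]#[O+:8]`, and no bond has to be made between atoms that were apart. As drawn, from left to right, this step is a loss of carbon monoxide from a pyrrole-2,3-dione to an imidoylketene.

The left side is one molecule, a five-membered ring with one nitrogen. Going round it, the ring atoms are N3, C1, C4, C5 and C6. C1 and C4 are neighbouring carbonyl carbons, with O8 on C1 and O2 on C4. C5 carries a methyl ester group, C6 carries a chlorine, and N3 carries a methyl group. The ring's carbon-carbon double bond is C5-C6.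

The right side is two molecules. One is carbon monoxide, made up of C1 and O8 alone. Here C1-O8 rises to a triple bond, drawn with a formal minus charge on C1 and a formal plus charge on O8. The other is the open-chain ketene, in which the ring is gone. In this molecule N3-C6 rises to a double bond, and C5-C6 drops to a single bond. C4-C5 rises to a double bond, and C4 is now double-bonded to both C5 and O2.

A reaction energy is the difference between the separate, relaxed molecules of the two sides; the energies are electronic, in the gas phase; both levels are run on one set of geometries, from B3LYP-D3(BJ)/def2-SVP. This step's reaction energy is 27.7 kcal/mol at B3LYP/def2-SVP and 32.0 kcal/mol at B3LYP-D3(BJ)/def2-SVP, a shift of +4.3 kcal/mol. Over 226 counted steps of this class, the shift has its median at +3.9 kcal/mol; +3.4 kcal/mol to +4.2 kcal/mol holds eight of ten; among those counted, this step lies over that span. On a further step of the class, add 3.9 kcal/mol to its reaction energy at B3LYP/def2-SVP to estimate the one at B3LYP-D3(BJ)/def2-SVP; 0.5 kcal/mol is the margin, as far as that span reaches from the median; that margin is on the change of level alone. Applied to this step, the rule turns 27.7 kcal/mol into 31.6 kcal/mol (plus 3.9 kcal/mol), where B3LYP-D3(BJ)/def2-SVP gives 32.0 kcal/mol; the two values lie 0.4 kcal/mol apart, inside the margin; a step beyond the span's end nearer the median can still lie inside the margin, which is the span's longer side. With the geometries unchanged, a better level, ωB97M-V/def2-TZVP, gives this step a reaction energy of +24.3 kcal/mol.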